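`C[C:1](=[CH2:4])[O:9][CH2:6]/[CH:3]=[CH:2]/c1cccnc1`

C4-C2 forms and O9-C6 breaks: a new carbon-carbon bond joins the two ends of the six-atom chain C4, C1, O9, C6, C3, C2, and the bond at the middle of that chain is lost. In the same step, C1-O9 rises to a double bond, C6-C3 rises to a double bond, C4-C1 drops to a single bond and C3-C2 drops to a single bond. The reactant, `C[C:1](=[CH2:4])[O:9][CH2:6]/[CH:3]=[CH:2]/c1cccnc1`, is an ether whose oxygen, O9, links two carbon fragments. On one side O9 is bonded to C1, an alkene carbon that also carries a methyl group and is doubly bonded to C4, a terminal methylene carbon. On the other side O9 is bonded to C6, a methylene carbon joined to C3. C3 is doubly bonded to C2, and each of these two alkene carbons carries one hydrogen. C2 also carries a pyridine ring, attached through a ring carbon meta to the ring nitrogen; this ring and C6 stand trans across the alkene. The methyl group and the pyridine ring are thus the two substituents on the reacting chain, one on C1 and one on C2. The product, `C[C:1]([CH2:4][C@@H:2](c1cccnc1)[CH:3]=[CH2:6])=[O:9]`, is a methyl ketone with a terminal alkene. C1 is its carbonyl carbon, O9 its carbonyl oxygen, and the methyl group remains on C1. C4 is a methylene link between C1 and C2. C2 is now a saturated stereocentre, drawn as one configuration, and bears four different groups: hydrogen, the pyridine ring, C4 and C3. C3 and C6 make up the alkene, a vinyl group on C2 with C6 as its methylene end. At the transition state the reacting atoms O9, C1, C4, C2, C3 and C6 form a ring of six atoms, with the shape of a boat.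

42 reactions that we have computed ourselves make up a card of this reaction's class: each, as drawn, a Claisen-type [3,3]-sigmatropic rearrangement of an allyl vinyl or allyl aryl ether, sulfide or amine, each with a path that joins its two ends; all of them are computed here along the path that passes through a boat-shaped saddle point, start from a 2,6-disubstituted allyl vinyl ether, and vary in the (E) group on the end carbon of the allyl part, with a methyl group on the oxygen-bearing vinyl carbon. The level is ωB97M-V/def2-TZVP//B3LYP-D3(BJ)/def2-SVP in the gas phase, the energies are electronic, and a barrier counts from the minimum at the reactant end of the path. From 33.7 kcal/mol to 35.5 kcal/mol run the middle eight tenths of the card's barriers; the median of all is 34.9 kcal/mol. The card's test on itself: each member is left out in turn and given the median of the others; the mean absolute error is 0.5 kcal/mol, and 98% of the estimates lie within two kcal/mol. This reaction's own estimate, made without it, is 35.0 kcal/mol. Calculated, the barrier is 34.9 kcal/mol. This barrier lies inside the span in which eight of ten of the card's barriers lie. The estimate is 0.1 kcal/mol too high; this miss is smaller than the card's mean error, 0.5 kcal/mol. At the saddle point, for C4-C2 eight of ten of the card's reactions have 2.38 Å to 2.45 Å, the card estimates 2.42 Å, and the calculation gives 2.44 Å; for O9-C6 eight of ten of the card's reactions have 1.93 Å to 2.02 Å, the card estimates 1.97 Å, and the calculation gives 2.01 Å. By how far its bonds have changed, this is a central transition state.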